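Begin at the reactant end of the path, where every bond still stands as drawn in the reaction: `C/[C:5]([CH3:2])=[C:8](\c1ccccn1)[CH:9]=[O:4]>>C[C:5](=[CH2:2])/[C:8](c1ccccn1)=[CH:9]\[OH:4]`. Read the left side atom by atom and accept only what is there. C5 carries two methyl groups, and one of them is C2, with H2 among its hydrogens. C5 is double-bonded to C8. C8 bears a six-membered ring with one nitrogen, joined through the carbon next to that nitrogen, and also C9, which is double-bonded to O4 and carries one hydrogen of its own. On the right side, O4 carries the former H2 and C2 is a methylene end on C5. The ring is drawn alike on both sides.

As drawn, from left to right, this step is a [1,5] sigmatropic shift of hydrogen from a methyl group, cis to the carbonyl group, to the oxygen of an enone or enal, giving a dienol.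

What does the drawing demand? One bond breaks and one forms: H2-C2 breaks, and H2-O4 forms. Along the chain of heavy atoms, C2-C5 rises to a double bond, C5-C8 drops to a single bond, C8-C9 rises to a double bond and C9-O4 drops to a single bond. The drawing leaves the heights and the places on the path open, and a sceptic asks for those one at a time.

Energies and bond orders each need a convention. What follows is electronic energy at B3LYP-D3(BJ)/def2-SVP in the gas phase wherever nothing else is named, with each barrier counted from the minimum at the reactant end of the path. Likewise, the bond orders are of Wiberg's kind, in the IAO basis.

Where does H2 stand between C2 and O4 near the start of the stretch? Once 2% of the stretch of the path in which the bonds change lies behind, the electronic energy at B3LYP-D3(BJ)/def2-SVP in the gas phase has come to 7.9 kcal/mol above the minimum at the reactant end of the path; H2-O4 measures 1.88 Å (bond order 0.05), H2-C2 measures 1.10 Å (0.88).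

Where does the transition state lie? The transition state lies at 44% of the stretch of the path in which the bonds change.

How high is the climb to it? The climb comes out as a barrier of 23.5 kcal/mol above the minimum at the reactant end of the path, in electronic energy at B3LYP-D3(BJ)/def2-SVP in the gas phase. A second calculation on the same geometry gives a barrier of 27.5 kcal/mol above the minimum at the reactant end of the path, in electronic energy at ωB97M-V/def2-TZVP//B3LYP-D3(BJ)/def2-SVP in the gas phase.

Is the transition state early, central or late, going by the bonds themselves? Early or late is judged here by the bond orders: on average the two forming and breaking bonds have come 52% of their way at the transition state (early under 40%, late over 60%), which makes it central; the place on the way, in per cent of the stretch, is a second measure.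

Which lengths and orders do H2-O4 and H2-C2 show at that place? Once 44% of the stretch of the path in which the bonds change lies behind, the electronic energy at B3LYP-D3(BJ)/def2-SVP in the gas phase has come to 23.5 kcal/mol above the minimum at the reactant end of the path; H2-O4 measures 1.25 Å (bond order 0.41), H2-C2 measures 1.38 Å (0.44).

And on the other side of the saddle point, what remains of H2-C2? Once 99% of the stretch of the path in which the bonds change lies behind, the electronic energy at B3LYP-D3(BJ)/def2-SVP in the gas phase has come to 10.6 kcal/mol above the minimum at the reactant end of the path; H2-O4 measures 0.98 Å (bond order 0.77), H2-C2 measures 1.93 Å (0.06). The path goes on beyond the point at 99% of that stretch: the energy there is still 4.3 kcal/mol above the minimum at the product end of the path. The calculation gives a reaction energy of 6.3 kcal/mol between the minima at the two ends of the path, in electronic energy at B3LYP-D3(BJ)/def2-SVP in the gas phase.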